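`c1c([CH2:2][C@H:7]2[CH2:4][N:5]([CH2:8][CH2:1][CH2:3]2)[CH2:6][C@H](COc2cccc(Cl)c2C#N)O)cccc1`

A: Start with the rings: a benzene ring and a piperidine ring joined through an ether chain, plus a second benzene ring tied to the piperidine by the methylene C2.

B: Here it is: `c1c([CH2:2][C@H:7]2[CH2:4][N:5]([CH2:8][CH2:1][CH2:3]2)[CH2:6][C@H](COc2cccc(Cl)c2C#N)O)cccc1`. The first benzene ring carries a nitrile flanked by a chlorine and the ether oxygen. From that oxygen runs a chain whose middle carbon bears a hydroxyl, and it ends at C6 on the ring nitrogen N5.

A: What moves?

B: No bond forms or breaks: this is a piperidine ring leaving its chair. The ring runs C8-C1-C3-C7-C4-N5 and back to C8, with the benzyl arm on C7 and the hydroxyl chain on N5. Both arms ride along while the ring folds.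

A: Which chair do we leave, and what does it become?

B: OrbMol v2 (a neural network potential) produced both energies and geometries. The chair is the one in which C2 on C7 is equatorial and C6 on N5 is equatorial. The ring sets out as a chair and finishes as a boat-like form.

A: Does N5 change its shape along the way, and how deep is the ring's pucker at each point?

B: The total of the bond angles around N5 is about 335° in the chair, 337° at the saddle and about 340° in the boat-like form. The ring's puckering amplitude reads 0.61 Å in the transition structure, against 0.58 Å in the chair and 0.76 Å in the boat-like form. The potential was fitted to ωB97M-V in def2-TZVPD.

A: What does the fold cost?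

B: Gas-phase electronic energy is meant, measured from the first minimum, unless said otherwise. The ring needs a climb of 10.8 kcal/mol in electronic energy to the saddle point, and the calculation gives 10.8 kcal/mol as the free energy of activation at 298 K (Grimme's treatment of low modes). One starting conformer underlies the barrier.

A: Where does the path end?

B: Counted from the start, the final form is 8.2 kcal/mol higher in electronic energy. The free energy of the step at 298 K comes to 8.0 kcal/mol.

A: And the return?

B: It takes 2.6 kcal/mol in electronic energy for the reverse step. Other ways out of this chair, and the other chair, were not computed.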